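`COC(=O)[C:6](C)=[N+:1]=[N-:8].C[C:3]#[C:2]c1ccco1`

The diazo carbon C6 of `COC(=O)[C:6](C)=[N+:1]=[N-:8]` carries a methyl group and an ester group, and it is bonded to the central nitrogen N1, which is bonded in turn to the terminal nitrogen N8. In the alkyne `C[C:3]#[C:2]c1ccco1`, C3 carries a methyl group and C2 carries a furan ring, attached through the ring carbon next to the ring oxygen. The reaction as drawn is `COC(=O)[C:6](C)=[N+:1]=[N-:8].C[C:3]#[C:2]c1ccco1>>COC(=O)[C@:6]1(C)[N:1]=[N:8][C:2](c2ccco2)=[C:3]1C`.

The step drawn here, read from left to right, is a 1,3-dipolar cycloaddition of a diazo compound to an alkyne. Two bonds form, C6-C3 and N8-C2. The first of these joins the carbon bearing the ester group to the alkyne carbon bearing the methyl group; the second joins the terminal nitrogen to the alkyne carbon bearing the furan ring. C6-N1 drops to a single bond. The triple bond between C3 and C2 appears as a double bond in the drawn product. The formal charges drawn on N1 and N8 are absent from that product, which holds a ring of five atoms with one nitrogen-nitrogen double bond and one carbon-carbon double bond. C6 is a ring carbon there, with four different neighbours.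

For the energies that come next, the level is B3LYP-D3(BJ)/def2-SVP in the gas phase, the energies are given in electronic energy and a barrier is counted from the complex of the two partners, unless something else is named. Likewise, by bond order is meant the Wiberg bond order in the IAO basis, by charge the IAO charge. The path runs in one stage.

Where on the path does the transition state lie? The transition state is reached at 35% of the stretch of the path in which the bonds change. How high is it? The calculation places it at a 25.3 kcal/mol barrier above the complex of the two partners, in electronic energy at B3LYP-D3(BJ)/def2-SVP in the gas phase. The second level used gives a 26.4 kcal/mol barrier above the complex of the two partners, in electronic energy at ωB97M-V/def2-TZVP//B3LYP-D3(BJ)/def2-SVP in the gas phase. How far have the forming bonds come at this saddle point? The two forming bonds have made 28% of their change in bond order at the transition state, on average: by that measure (under 40% early, over 60% late) it is early; where it lies on the way, in per cent of the stretch, is another measure. In the optimised structure of the transition state the reacting atoms form a ring of five atoms, and the carbonyl group on C6 is s-trans, its oxygen on the side of its bond to C6 away from the double bond C6-N1.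

Beyond the transition state, the pair to look at is C6-C3 and N8-C2. 49% of the way along the stretch of the path in which the bonds change, the electronic energy at B3LYP-D3(BJ)/def2-SVP in the gas phase lies 22.4 kcal/mol above the complex of the two partners; C6-C3 measures 2.10 Å (bond order 0.48), N8-C2 measures 2.10 Å (0.46). The same two labels, C6-C3 and N8-C2, are the ones to read at the next point. 97% of the way along that stretch, the energy lies at -19.7 kcal/mol; C6-C3 measures 1.58 Å (bond order 0.94), N8-C2 measures 1.58 Å (0.97). From the point at 97% of that stretch the energy has 13.9 kcal/mol yet to fall to the minimum at the product end of the path. The calculation gives a reaction energy that comes to -33.6 kcal/mol between the minima at the two ends of the path, in electronic energy at B3LYP-D3(BJ)/def2-SVP in the gas phase. B3LYP-D3(BJ)/def2-SVP puts this step's reaction energy too high: on the same geometries ωB97M-V/def2-TZVP gives -40.6 kcal/mol.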